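Two bonds have to change in `C/[CH:3]=[CH:7]/[CH2:5][SiH2:6]c1ccoc1>>C[C@@H:3]([CH:7]=[CH2:5])[SiH2:6]c1ccoc1`: Si6-C3 forms and Si6-C5 breaks. The step drawn here, read from left to right, is a 1,3-silyl shift of an allylsilane. The migrating silyl group carries two hydrogens and a five-membered ring with one oxygen atom, and the drawing touches none of these bonds. In the carbon chain, C3 bears a methyl group, C5 is a methylene end, and C7 stands between them. The double bond of the drawn reactant joins C3 and C7. In the drawn product, C7-C3 drops to a single bond and C5-C7 rises to a double bond, and C3 is a stereocentre. The silicon has to pass from one end of this three-carbon unit to the other, so the drawing leaves several questions open. How long are the two bonds to silicon at the saddle point? How far has each of them come there? Where between reactant and product does that point lie? And how high is the barrier?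

In what comes next, by bond order is meant the Wiberg bond order in the IAO basis, by charge the IAO charge. The optimised saddle point has Si6-C3 at 2.31 Å and Si6-C5 at 2.33 Å at the transition state. The minima on the two sides of the path carry Si6-C5 at 1.90 Å at the reactant end of the path and Si6-C3 at 1.91 Å at the product end of the path. For the bonds to silicon, the calculation finds an Si6-C3 bond order of 0.28 at the transition state and an Si6-C5 bond order of 0.26. Inside the carbon unit, the same structure has a C5-C7 bond order of 1.28 and a C7-C3 bond order of 1.29. Counted against its own two ends, which of the bonds to silicon has changed further? Si6-C3 has made 30% of its change in bond order, and Si6-C5 has made 72% of its change in bond order. Si6-C5 is further along than Si6-C3 at the transition state. The two forming and breaking bonds have made 51% of their change in bond order on average at the transition state, and this is a central transition state.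

What happens to the charges on the silicon and on the carbon that receives it? Silicon has a charge of 0.79 e on Si6 at the reactant end of the path, beside a charge of 0.87 e on Si6 at the transition state. C3 has a charge of -0.14 e on C3 at the reactant end of the path, beside a charge of -0.26 e on C3 at the transition state. The path has a single stage.

What remains is the height of the passage. Here, unless something else is named, barriers are counted from the minimum at the reactant end of the path and given in electronic energy, in the gas phase, at B3LYP-D3(BJ)/def2-SVP. For the climb, the barrier in electronic energy above the minimum at the reactant end of the path in the gas phase, always with the saddle point and the minima on both sides as optimised at B3LYP-D3(BJ)/def2-SVP, comes to 48.1 kcal/mol at B3LYP-D3(BJ)/def2-SVP, 45.4 kcal/mol at M06-2X/6-31G(d), 45.7 kcal/mol at ωB97M-V/def2-TZVP and 48.7 kcal/mol at ωB97X-D/def2-SVP. Does a continuum medium alter the picture? Going from the gas phase to the SMD (solvation model based on density) continuum model of acetonitrile at B3LYP-D3(BJ)/def2-SVP, in electronic energy, moves the barrier, counted from the reactant at its lowest located minimum, by 0.2 kcal/mol: the two values count as about the same. Where does the step end? It closes with a 3.1 kcal/mol reaction energy at B3LYP-D3(BJ)/def2-SVP in the gas phase, in electronic energy, between the minima at the two ends of the path.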